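`C[N+:1](C)(C)[N-:5][C:8](=[O:9])[c:6]1cc(F)cc(F)c1`

C6-N5, C6-C8 and N5-N1 are the bonds to be made and broken on this drawing: `C[N+:1](C)(C)[N-:5][C:8](=[O:9])[c:6]1cc(F)cc(F)c1>>C[N:1](C)C.Fc1cc(F)c[c:6]([N:5]=[C:8]=[O:9])c1`. As drawn, from left to right, this step is a Curtius-type rearrangement of an N-acyl aminimide, the carbon group passing from the acyl carbon to nitrogen as the tertiary amine leaves.

The starting material, `C[N+:1](C)(C)[N-:5][C:8](=[O:9])[c:6]1cc(F)cc(F)c1`, is one molecule with formal charges of opposite sign on two neighbouring nitrogens. N1 carries the plus charge and three methyl groups; N5 carries the minus charge and is joined to N1 and to the carbonyl carbon C8. C8 is double-bonded to O9 and single-bonded to C6, a carbon of a benzene ring. That ring has a fluorine on each of the two meta positions counted from C6, and hydrogens on its other three free carbons.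

Of the three bonds in question, C6-N5 forms between the ring carbon and the negative nitrogen, while C6-C8 breaks, which cuts the ring from the carbonyl carbon. N5-N1 breaks as well, and that leaves N1 in the uncharged amine `CN(C)C`, trimethylamine. C8-N5 rises to a double bond. The second product, `[O:9]=[C:8]=[N:5][c:6]1cc(F)cc(F)c1`, is an isocyanate: a chain of N5, C8 and O9 joined by two double bonds, with the fluorinated ring on N5 through C6. Neither product carries a formal charge.

A barrier is counted from the reactant at its lowest located minimum; barriers are told in electronic energy, at B3LYP-D3(BJ)/def2-SVP; no structure was relaxed in a solvent model: each such model acts on the gas-phase geometries as they are. This step's barrier stands at 37.0 kcal/mol in the gas phase and at 39.5 kcal/mol in a conductor-like polarizable continuum model of toluene; that makes a shift of +2.5 kcal/mol. With 33 steps of this class counted, the median of the shifts is +2.9 kcal/mol, and +2.3 kcal/mol to +3.2 kcal/mol is the span of eight in ten; this step, itself counted, lies within that span. Turning to a further step of this class, the barrier in the gas phase plus 2.9 kcal/mol serves as the estimate of the one in the conductor-like model of toluene; that estimate has a margin of 0.6 kcal/mol, the span's greatest distance from the median; what the margin covers is the shift's spread among the counted steps, not a model's error. Taking this step as the case, 37.0 kcal/mol plus 2.9 kcal/mol is 39.9 kcal/mol, while the conductor-like model of toluene gives 39.5 kcal/mol; the gap, 0.4 kcal/mol, lies inside the margin; with nothing added the gap would be 2.5 kcal/mol.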